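`C=C/[CH:2]=[N+:9](/C)[O-:1].C[C:7](C)=[CH:4]OC(F)(F)F`

Notes to self, nitrone step. C2 carries a vinyl group and is double-bonded to N9, which bears a methyl group and O1. On the other partner, C4 carries the trifluoromethoxy group and C7 carries two methyl groups. As drawn: `C=C/[CH:2]=[N+:9](/C)[O-:1].C[C:7](C)=[CH:4]OC(F)(F)F>>C=C[C@@H:2]1[N:9](C)[O:1][C@@H:4](OC(F)(F)F)[C:7]1(C)C`.

As drawn, from left to right, this step is a 1,3-dipolar cycloaddition of a nitrone to an alkene.

C2-C7 and O1-C4 form, and the product has a ring of five atoms. C2-N9 and C7-C4 each drop to a single bond.

The forecaster reasoned that the oxygen on C4 should make C7 the nucleophilic end reaching for C2. The forecaster thought that the trifluoromethyl group would mute that push and the polarization that lowers a barrier. It reasoned that the two methyl groups on C7 and the lost vinyl conjugation at C2 should lift the barrier somewhat. The forecaster expected that trading two pi bonds for two sigma bonds would release a good deal of energy. It reasoned that the quaternary C7 and the eclipsing in the small ring would give part of that back.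

Now for numbers. The setting, unless another is named: electronic energy, ωB97M-V/def2-TZVP//B3LYP-D3(BJ)/def2-SVP, the gas phase, with a barrier measured from the separated molecules.

What the calculation gives for this saddle point is a barrier of 20.5 kcal/mol at ωB97M-V/def2-TZVP//B3LYP-D3(BJ)/def2-SVP in the gas phase, in electronic energy, above the separated molecules. On the height of that climb, the blind forecast of 17.0 kcal/mol for the barrier in electronic energy above the separated molecules at ωB97M-V/def2-TZVP//B3LYP-D3(BJ)/def2-SVP in the gas phase turned out 3.5 kcal/mol too low.

Next, the kinds of energy. Zero-point energy is the energy that vibrations keep even in their lowest state. With that term included comes a barrier of 21.9 kcal/mol at ωB97M-V/def2-TZVP//B3LYP-D3(BJ)/def2-SVP in the gas phase, in electronic energy with zero-point energy, above the separated molecules. Enthalpy brings a barrier of 21.1 kcal/mol at ωB97M-V/def2-TZVP//B3LYP-D3(BJ)/def2-SVP in the gas phase, in enthalpy, above the separated molecules. Free energy brings a barrier of 36.6 kcal/mol at ωB97M-V/def2-TZVP//B3LYP-D3(BJ)/def2-SVP in the gas phase, in free energy (harmonic, 1 atm), above the separated molecules. The treatment of low modes brings a barrier of 36.7 kcal/mol at ωB97M-V/def2-TZVP//B3LYP-D3(BJ)/def2-SVP in the gas phase, in free energy (low modes after Grimme, 1 atm), above the separated molecules. The other standard state brings a barrier of 34.7 kcal/mol at ωB97M-V/def2-TZVP//B3LYP-D3(BJ)/def2-SVP in the gas phase, in free energy (harmonic, 1 M), above the separated molecules. With both changes in place there is a barrier of 34.8 kcal/mol at ωB97M-V/def2-TZVP//B3LYP-D3(BJ)/def2-SVP in the gas phase, in free energy (low modes after Grimme, 1 M), above the separated molecules.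

Back to bare electronic energy, for the levels. Keeping the structures of the saddle point and of the minima on both sides as B3LYP-D3(BJ)/def2-SVP gave them, the barrier in electronic energy above the separated molecules in the gas phase is 14.9 kcal/mol at B3LYP-D3(BJ)/def2-SVP, 14.9 kcal/mol at B3LYP-D3(BJ)/6-31G(d), 21.2 kcal/mol at ωB97X-D/6-311+G(d,p), 16.7 kcal/mol at ωB97X-D/def2-SVP and 20.5 kcal/mol at ωB97M-V/def2-TZVP. Now each against the geometry's own level. From B3LYP-D3(BJ)/def2-SVP to B3LYP-D3(BJ)/6-31G(d)//B3LYP-D3(BJ)/def2-SVP the barrier, counted from the separated molecules, moves by 0.0 kcal/mol: the two values count as about the same; both barriers are in electronic energy in the gas phase. With B3LYP-D3(BJ)/def2-SVP as the reference, ωB97X-D/def2-SVP//B3LYP-D3(BJ)/def2-SVP gives a barrier, counted from the separated molecules, that is 1.8 kcal/mol higher, in electronic energy in the gas phase. With B3LYP-D3(BJ)/def2-SVP as the reference, ωB97X-D/6-311+G(d,p)//B3LYP-D3(BJ)/def2-SVP gives a barrier, counted from the separated molecules, that is 6.3 kcal/mol higher, in electronic energy in the gas phase.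

Continuum solvent comes last. Going from the gas phase to a conductor-like polarizable continuum model of toluene at B3LYP-D3(BJ)/def2-SVP, in electronic energy, raises the barrier, counted from the separated molecules, by 2.0 kcal/mol. Going from the gas phase to the SMD (solvation model based on density) continuum model of toluene at B3LYP-D3(BJ)/def2-SVP, in electronic energy, raises the barrier, counted from the separated molecules, by 2.4 kcal/mol. Going from the gas phase to a conductor-like polarizable continuum model of acetonitrile at B3LYP-D3(BJ)/def2-SVP, in electronic energy, raises the barrier, counted from the separated molecules, by 3.8 kcal/mol. Going from the gas phase to the SMD (solvation model based on density) continuum model of acetonitrile at B3LYP-D3(BJ)/def2-SVP, in electronic energy, raises the barrier, counted from the separated molecules, by 3.3 kcal/mol.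

Where the step leads, then. The path delivers a -28.8 kcal/mol reaction energy at ωB97M-V/def2-TZVP//B3LYP-D3(BJ)/def2-SVP in the gas phase, in electronic energy, between the minima at the two ends of the path. The geometry's own level has a -19.4 kcal/mol reaction energy at B3LYP-D3(BJ)/def2-SVP in the gas phase, in electronic energy, between the minima at the two ends of the path. The calculation also has a -35.8 kcal/mol reaction energy at ωB97M-V/def2-TZVP//B3LYP-D3(BJ)/def2-SVP in the gas phase, in electronic energy, between the separate, relaxed molecules of the two sides. The blind forecast of -30.0 kcal/mol for the reaction energy in electronic energy between the separate, relaxed molecules of the two sides at ωB97M-V/def2-TZVP//B3LYP-D3(BJ)/def2-SVP in the gas phase turned out 5.8 kcal/mol too high.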